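Exam question: trace the step `C/[N:6]=[N+:4](\C)[N-:1]c1ccccc1F.C[C:5]#[CH:8]>>C[N:6]1[N:4](C)[N:1](c2ccccc2F)[CH:8]=[C:5]1C` from left to right along its path, and state where the transition state lies, how high the barrier is and in what sequence the bonds change.

Answer: two bonds have to be made, N6-C5 and N1-C8, and no bond is drawn as broken outright. N6-N4 is drawn double on the left and single on the right, and C5-C8 is drawn triple on the left and double on the right. The step drawn here, read from left to right, is a 1,3-dipolar cycloaddition of an azimine to an alkyne.

The left partner, `C/[N:6]=[N+:4](\C)[N-:1]c1ccccc1F`, is a chain of three nitrogen atoms. N6 carries a methyl group, N4 carries a methyl group and the formal positive charge, and N1 carries the formal negative charge and a fluorophenyl ring. The right partner, `[CH:8]#[C:5]C`, has hydrogen on C8 and a methyl group on C5. In the drawn product N6 is bound to C5, the carbon with the methyl group, and N1 is bound to C8, the carbon with the hydrogen. The ring closed in this way has five atoms: N6, N4, N1, C8 and C5. It holds the C5-C8 double bond, and neither formal charge remains in the drawing.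

Two conventions are needed before the path can be read. Energies are given in electronic energy at B3LYP-D3(BJ)/def2-SVP in the gas phase, unless something else is named, and a barrier is counted from the complex of the two partners. By bond order is meant the Wiberg bond order in the IAO basis.

The pairs to watch are N6 with C5 and N1 with C8: at 2% of the stretch of the path in which the bonds change the electronic energy at B3LYP-D3(BJ)/def2-SVP in the gas phase is 9.2 kcal/mol above the complex of the two partners, with N6-C5 at 2.57 Å (bond order 0.06), N1-C8 at 2.55 Å (0.06).

Where on the path does the transition state lie? The transition state lies at 41% of the stretch of the path in which the bonds change. Judged by how far the bond changes have come, the transition state is early.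

How high does it stand? In the calculation, the climb comes out as a barrier of 19.5 kcal/mol in electronic energy above the complex of the two partners at B3LYP-D3(BJ)/def2-SVP in the gas phase. Beside it, the calculation has a barrier of 21.4 kcal/mol in electronic energy above the complex of the two partners at ωB97M-V/def2-TZVP//B3LYP-D3(BJ)/def2-SVP in the gas phase.

At the saddle point, which of N6-C5 and N1-C8 has come further? At the transition state, N6-C5 and N1-C8 are about equally far along. And over the whole stretch, do the two bonds change together or one after the other? Along the path N1-C8 and N6-C5 change together. N6-C5 reaches half of its change at 54% of the stretch of the path in which the bonds change, and N1-C8 reaches half of its change at 54% of that stretch. The path runs in one stage.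

The same pairs, N6 with C5 and N1 with C8, are the ones to read once more: at 96% of the stretch of the path in which the bonds change the electronic energy at B3LYP-D3(BJ)/def2-SVP in the gas phase is 29.4 kcal/mol below the complex of the two partners, with N6-C5 at 1.51 Å (bond order 1.02), N1-C8 at 1.58 Å (0.92). At 96% of that stretch the path is not yet at its end: the energy there lies 13.4 kcal/mol above the minimum at the product end of the path. The step has a reaction energy of -42.8 kcal/mol in electronic energy between the minima at the two ends of the path at B3LYP-D3(BJ)/def2-SVP in the gas phase.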